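Two molecules stand at the reactant end of the path, and the step as drawn is `CC(C)(C)[N+:8](=[CH2:5])[O-:3].FC(F)(F)C(F)(F)[CH:6]=[CH2:7]>>CC(C)(C)[N:8]1[CH2:5][C@H:6](C(F)(F)C(F)(F)F)[CH2:7][O:3]1`. The step drawn here, read from left to right, is a 1,3-dipolar cycloaddition of a nitrone to an alkene. In the nitrone, N8 carries a tert-butyl group and the positive formal charge; it is double-bonded to the methylene carbon C5 and single-bonded to O3, which bears the negative formal charge. In the alkene, C6 carries the pentafluoroethyl group and is double-bonded to the terminal methylene carbon C7. Comparing the two sides of the arrow, C5-C6 forms and O3-C7 forms, so two bonds are new. C5-N8 drops to a single bond, C6-C7 drops to a single bond, and the formal charges on N8 and O3 are gone. The product is a ring of five atoms, with the pentafluoroethyl group on C6 and the tert-butyl group on N8. Of these ring atoms, three come from the nitrone, namely C5, N8 and O3, and two come from the alkene, namely C6 and C7. The transition state on this path is the exo one, with the pentafluoroethyl group as the reference group, and its reacting atoms form a ring of five atoms.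

Unless the sentence names something else, read every energy as electronic energy at B3LYP-D3(BJ)/def2-SVP in the gas phase and every barrier as measured from the complex of the two partners. In the same way, bond orders are Wiberg bond orders in the IAO basis and charges are IAO charges. The atoms to look at are the two pairs that must meet, C5 with C6 and O3 with C7. 3% of the way along the stretch of the path in which the bonds change, the electronic energy at B3LYP-D3(BJ)/def2-SVP in the gas phase lies 2.7 kcal/mol above the complex of the two partners; C5-C6 measures 2.86 Å (bond order 0.05), O3-C7 measures 2.54 Å (0.08). Where does the transition state lie? The transition state is reached at 61% of the stretch of the path in which the bonds change. The bonds to watch at that place are C5-C6 and O3-C7. 61% of the way along the stretch of the path in which the bonds change, the electronic energy at B3LYP-D3(BJ)/def2-SVP in the gas phase lies 11.3 kcal/mol above the complex of the two partners; C5-C6 measures 2.18 Å (bond order 0.39), O3-C7 measures 2.02 Å (0.42). The climb to this point comes out as an 11.3 kcal/mol barrier at B3LYP-D3(BJ)/def2-SVP in the gas phase, in electronic energy, above the complex of the two partners. Beside it stands a 14.2 kcal/mol barrier at ωB97M-V/def2-TZVP//B3LYP-D3(BJ)/def2-SVP in the gas phase, in electronic energy, above the complex of the two partners.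

How far have the bond changes come at the transition state? Judged by how far the bond changes have come at the transition state, 41% on average (under 40% early, over 60% late), the transition state is central; the per cent of the stretch says where it lies on the way, which is another measure. Which of the two new bonds has come further there? At the transition state, O3-C7 and C5-C6 are about equally far along. And along the path, do the two change together or one after the other? Along the path O3-C7 and C5-C6 change together. Where does each of them reach the midpoint of its change? C5-C6 reaches half of its change at 66% of the stretch of the path in which the bonds change, and O3-C7 reaches half of its change at 65% of that stretch. Along the path the bonds change in one stage. The point at 61% of the stretch of the path in which the bonds change is not the path's end: its energy stands 33.9 kcal/mol above the minimum at the product end of the path. The step has a reaction energy of -22.6 kcal/mol at B3LYP-D3(BJ)/def2-SVP in the gas phase, in electronic energy, between the minima at the two ends of the path.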